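`FC(F)(F)[C@H:1]([CH2:7][CH:9]=[CH2:6])[CH:3]=[CH2:8]>>FC(F)(F)/[CH:1]=[CH:3]\[CH2:8][CH2:6][CH:9]=[CH2:7]`

`C1CC1[C@@H:1]([CH2:7][CH:9]=[CH2:6])[CH:3]=[CH2:8]>>C1CC1/[CH:1]=[CH:3]\[CH2:8][CH2:6][CH:9]=[CH2:7]`

Taken from left to right as drawn, the one reaction is a Cope rearrangement and so is the other.

Swap the trifluoromethyl group on C1 for a cyclopropyl group and you have the one change between the two starting materials. The left-hand side of the trifluoromethyl member, like that of the cyclopropyl member, is a single molecule with C1 as its branch point. C1 carries that group, a hydrogen and two arms. One arm runs through C7 and C9 to the double bond C6-C9; the other is C3, double-bonded to C8. The right-hand side of each member is again a single molecule, now an unbranched chain with the group at one end. Its carbons run C1, C3, C8, C6, C9, C7. For both members alike, C6-C8 forms and C7-C1 breaks. C1-C3 rises to a double bond, and so does C9-C7. C6-C9 drops to a single bond, and so does C3-C8. The changed group sits directly on C1 on each side, and C1 is an atom whose bonds change: on the left-hand side it is a saturated carbon bonded to C7, on the right-hand side an alkene carbon double-bonded to C3.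

The level B3LYP-D3(BJ)/def2-SVP and the gas phase are common to the four reaction energies; the structures of reactants and products were optimised once, at B3LYP-D3(BJ)/def2-SVP, and their harmonic frequencies come from that level too; either member's reaction energy is a difference between the reactant and the product, each at its lowest located minimum: right-hand side less left-hand side; lower means further towards the negative; at 1.0 kcal/mol or less apart, two reaction energies are too close to call; zero-point correction means adding, for each molecule, the energy that its harmonic vibrations keep at absolute zero.

In electronic energy the trifluoromethyl member shows a reaction energy of 1.6 kcal/mol, the cyclopropyl member one of -2.6 kcal/mol, so that the cyclopropyl member lies 4.2 kcal/mol lower.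

The trifluoromethyl member's reaction energy in the zero-point-corrected energy amounts to 1.8 kcal/mol, the cyclopropyl member's to -2.1 kcal/mol: a difference of 3.9 kcal/mol, and the cyclopropyl member lies lower.

Run the cyclopropyl member's reaction forwards and the trifluoromethyl member's backwards, on paper: the energy of that exchange is the cyclopropyl member's reaction energy less the trifluoromethyl member's.

As the kind of energy changes, the trifluoromethyl member's reaction energy shifts by +0.2 kcal/mol, the cyclopropyl member's by +0.5 kcal/mol; with its sign, the difference is -4.2 kcal/mol before and -3.9 kcal/mol after the change, 0.3 kcal/mol apart.

Within the class (218 counted pairs from 172 reactions), one reaction energy shifts by 0.4 kcal/mol and a pair's difference by 0.2 kcal/mol (median sizes); in eight pairs out of ten the difference changes by 0.4 kcal/mol at most; 157 pairs can be ranked in electronic energy, and in the zero-point-corrected energy the ranking is unchanged in 149, reversed in none and lost, as too close, in 8; this pair was itself counted.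

For a pair of the class that was not counted, estimate the difference in the zero-point-corrected energy by the one in electronic energy; eight times out of ten the two lie within 0.4 kcal/mol; in 149 of the 157 ranked pairs the lower member stays the same; the 0.2 kcal/mol of a difference compares with 0.4 kcal/mol for a reaction energy on its own: at least double; the 0.4 kcal/mol reflects how the differences scatter, not how accurate the harmonic treatment is.

Held against that rule, this pair's difference changes by 0.3 kcal/mol, within the rule's 0.4 kcal/mol; in electronic energy as in the zero-point-corrected energy, the lower reaction energy belongs to the cyclopropyl member.

How often such an estimate holds was counted on some computed cases of the class; for further cases it may hold less often.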